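How firmly is the carbon of bromomethane held by oxygen and by bromine at the transition state of the step below? The reaction, with its reacting atoms labelled, is `C1(=N/OCCBr)/c2c(N=C1c1[c:9]([O-:4])n(c3c1cccc3Br)C)cccc2.[CH3:5][Br:7]>>c1ccc2c(/C(=N\OCCBr)C(c3c4cccc(c4n(C)[c:9]3[O:4][CH3:5])Br)=N2)c1.[Br-:7]`. In kind, the step is a displacement of halide from an alkyl halide by an aryloxide.

Reading the drawing, two bonds change: O4-C5 forms and C5-Br7 breaks. The negative charge stands on O4, which is attached to C9. The substrate has a five-membered ring fused to a benzene ring, with a methyl group on the ring nitrogen. C9 lies between that nitrogen and the ring carbon that bears the substituent. The substrate holds two other bromine atoms, one on the benzene ring beside the ring nitrogen and one at the tip of the side chain, and their bonds are drawn unchanged on both sides. C5 carries three hydrogens and Br7. The drawing leaves several matters open. What distances separate C5 from its two neighbours at the saddle point? Do the three reacting atoms lie on a line? Which partner gives up charge? How high does the barrier lie?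

Take the distances. In the reactant, the calculation yields a C5-Br7 distance of 1.95 Å at the path's reactant end. Against this stand 1.98 Å for O4-C5 and 2.42 Å for C5-Br7 in the transition structure. For the new bond, the computed geometry places O4-C5 at 1.46 Å in the path's last minimum.

Do O4, C5 and Br7 lie on a line? The computed geometry shows O4-C5-Br7 at 175° at the saddle point.

The opening question concerns the hold on C5, and here the charges and the Wiberg bond orders are those of GFN2-xTB. The calculation gives O4-C5 with a bond order of 0.32 in the transition state and C5-Br7 with a bond order of 0.55. What of the bond that joins this oxygen to the ring, drawn single on both sides? The computed structure carries C9-O4 with a bond order of 1.37.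

Which partner gives up charge? The substrate has given up charge at the transition state, and the bromomethane has taken up charge at the transition state.

The height of the barrier comes next. Both energies and geometries were taken from the neural network potential OrbMol v2. For the energy, values are gas-phase free energy (low modes treated after Grimme, 298 K, 1 atm), counted from the partners' complex, save where noted. The step comes out with an 18.9 kcal/mol barrier. The path was traced from one starting conformer. The potential was built to copy ωB97M-V/def2-TZVPD.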